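`CC(=O)OC[N+:5]([BH3-:7])=[CH2:4]`

Three groups sit on N5 in the reactant of `CC(=O)OC[N+:5]([BH3-:7])=[CH2:4]>>CC(=O)OC[N:5]([BH2:7])[CH3:4]`: a boron, B7, carrying three hydrogens, one of them H7; a methylene end, C4, joined to N5 by a double bond; and a further methylene carbon that links N5 to the oxygen of an acetate ester. The molecule is neutral overall, with a formal positive charge on N5 and a formal negative charge on B7, and those two atoms are joined by a single bond. Besides N5, C4 carries only its two hydrogens, and B7 carries only hydrogens. The two atoms B7 and C4 both hang on N5 and are not bonded to each other, and neither structure contains a ring. In this step H7 moves from boron to carbon: B7-H7 breaks, H7-C4 forms, and C4-N5 drops to a single bond. The product has a new methyl group at C4, which now bears three hydrogens; B7 now bears two hydrogens, and N5 and B7 are drawn neutral.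

A card (a summary in numbers, counted over reactions of one class) of this reaction's class rests on 37 reactions that we have computed ourselves; each is, as drawn, a hydride shift from boron to carbon in the Lewis adduct of a borane and an imine; they all start from the adduct of borane or dimethylborane and an imine of formaldehyde, and have their barrier counted from that adduct, not from the free reactants. At ωB97M-V/def2-TZVP//B3LYP-D3(BJ)/def2-SVP in the gas phase, all energies are electronic; a barrier counts from the minimum at the reactant end of the path. 25.5 kcal/mol is the card's median barrier, and 22.3 kcal/mol to 27.5 kcal/mol holds eight of ten of its barriers. The card's test on itself: each member is left out in turn and given the median of the others; the mean absolute error is 1.9 kcal/mol, and 68% of the estimates lie within two kcal/mol. For this reaction, left out of the count, the card says 25.4 kcal/mol. Computed, this reaction's barrier comes to 26.1 kcal/mol. The range of eight in ten of the card's barriers has this one inside it. The estimate missed by 0.7 kcal/mol, too low; that is smaller than the card's mean error of 1.9 kcal/mol. At the saddle point, H7-C4: between 1.89 Å and 2.07 Å in eight of ten of the card's reactions, 1.95 Å by the card's estimate, 2.09 Å in the calculation; B7-H7: between 1.25 Å and 1.27 Å in eight of ten of the card's reactions, 1.26 Å by the card's estimate, 1.25 Å in the calculation.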